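Start with what sits on the reacting atoms in `O=[C:9]=[CH:6]Cl.C1CC1[CH:3]=[O:1]>>O=[C:9]1[C@@H:6](Cl)[C@H:3](C2CC2)[O:1]1`. What does the left-hand partner carry? It is a ketene: C9 is the central carbon, doubly bonded to its own oxygen and to C6, and it bears no hydrogen and no other group. C6 bears one chlorine and one hydrogen. And the right-hand partner? It is an aldehyde: C3 bears one hydrogen and the cyclopropyl group, and it is doubly bonded to O1. You can check that the cyclopropyl group comes through into the product as drawn, its ring of three carbons intact.

Now read across the arrow. Which bonds are new? C6-C3 forms, joining the chlorine-bearing carbon to the aldehyde carbon. C9-O1 forms, joining the central ketene carbon to the aldehyde oxygen. What becomes of the double bonds? C6-C9 drops to a single bond, and C3-O1 drops to a single bond. C9 keeps its double bond to its own oxygen, and with O1 beside it, C9 is now the carbon of an ester group. Nothing breaks as drawn: every atom of both partners ends up in the one product.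

Count around the new ring in that product: one oxygen and three carbons, four members in all. The chlorine stands on the ring carbon next to the carbonyl carbon, and the cyclopropyl group stands on the ring carbon next to the ring oxygen. C6 and C3 each carry four different groups, so the product has two stereocentres.

How high is the climb between these two ends?

Each number in a solvent rests on single points at the gas-phase geometries, in electronic energy at B3LYP-D3(BJ)/def2-SVP, and is set against the gas phase; the barrier is counted from the complex of the two partners; up to 0.5 kcal/mol counts as about the same. For this step the calculation gives a barrier of 19.0 kcal/mol in the gas phase. For acetonitrile, the conductor-like model lowers the barrier by 4.7 kcal/mol; SMD lowers it by 5.3 kcal/mol. For toluene, the conductor-like model lowers the barrier by 2.4 kcal/mol; SMD lowers it by 2.7 kcal/mol. Of the two solvents in the conductor-like model, acetonitrile gives the lower barrier, by 2.3 kcal/mol. The chlorine stays on C6 and the cyclopropyl group stays on C3 throughout the step. By charge is meant the IAO charge. The labelled atoms are the ketene carbons C9 and C6, the aldehyde carbon C3 and the aldehyde oxygen O1, and at them C6-C3 and C9-O1 form, and C6-C9 and C3-O1 each drop to a single bond. At the transition state the labelled atoms bear 0.13 e less charge, signs aside, than at the reactant end of the path. In every 100 steps computed alike whose labelled atoms bear over 0.10 e less charge, signs aside, at the transition state, acetonitrile in the conductor-like model lowers the barrier in 31, raises it in 33 and leaves it about the same in 36: this step belongs to the 31 with the lower barrier; in SMD acetonitrile lowers this step's barrier.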